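The question is how far along its path the saddle point of this step lies, how that goes with the reaction energy within its class and from class to class, and whether this step goes with its class.

In the reactant `C[C:8](=[O:3])[O:1][C@H:7]([CH3:5])C(=O)C(F)(F)F`, carbon C7 carries four groups: the ester oxygen O1, one hydrogen, a methyl group whose carbon is C5, and a trifluoroacetyl group, which is a ketone carbonyl bearing a trifluoromethyl group. C7 is a stereocentre as drawn. O1 links C7 to the acyl carbon C8, and C8 carries the carbonyl oxygen O3 and a methyl group, which makes the ester an acetate. H5 is one of the three hydrogens on C5, and C5 has no other neighbour than C7. The ketone carbonyl carbon stands directly next to C7, and the three fluorines stand one carbon further out.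

The reaction as drawn is `C[C:8](=[O:3])[O:1][C@@H:7](C(=O)C(F)(F)F)[CH3:5]>>C[C:8]([OH:3])=[O:1].O=C(C(F)(F)F)[CH:7]=[CH2:5]`. As drawn, from left to right, this step is an ester pyrolysis (syn elimination of an acid from a carboxylic or carbonic ester).

One molecule gives two: acetic acid, `C[C:8](=[O:1])[OH:3]`, and a vinyl ketone, `[CH2:5]=[CH:7]C(=O)C(F)(F)F`, which carries the trifluoromethyl group on its carbonyl carbon. Reading the labels from left to right, two bonds break and one forms. H5-C5 breaks and H5-O3 forms, which carries the hydrogen from the methyl carbon to the carbonyl oxygen of the ester. C7-O1 breaks, which parts the acetate unit from the carbon chain. Three further bonds change their order. C5-C7 rises to a double bond, O1-C8 rises to a double bond, and C8-O3 drops to a single bond. The two oxygens on C8 thus trade roles: O1, the ester oxygen of the reactant, is the carbonyl oxygen of the acid, and O3, the carbonyl oxygen of the reactant, is its hydroxyl oxygen. In the vinyl ketone, C7 bears the ketone carbonyl and one hydrogen, C5 is a methylene end, and the stereocentre of the reactant is gone. The bonds of the trifluoroacetyl group stand outside the list of bonds that change. At the saddle point the reacting atoms O3, H5, C5, C7, O1 and C8 form a ring of six atoms, with the ketone carbonyl s-cis to the forming C5-C7 double bond.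

How far a bond has come means the share that it has made of its change in Wiberg bond order between the path's two ends; energies are electronic, at B3LYP-D3(BJ)/def2-SVP, in the gas phase, counted from the minimum at the reactant end of the path. 47.1 kcal/mol up to the saddle point, +10.5 kcal/mol from end to end of the path. The saddle point has H5-O3 at 1.33 Å (bond order 0.35), H5-C5 at 1.30 Å (bond order 0.48) and C7-O1 at 2.00 Å (bond order 0.35). The 68 steps of its class, computed alike, have a median of 53% for how far the three forming and breaking bonds have come at the saddle point, and eight of ten lie between 50% and 55%; here it is 51% on the mean: this step lies at the lower edge of that span, within a point of its end. These steps split at their median reaction energy, +9.2 kcal/mol: the less uphill half has its saddle points at a median of 52%, the other half at 54%: 2 points apart, the less uphill half the less far along, but step by step the tie is weak (a correlation of +0.36 between reaction energy and progress; under +0.50): in this class the two halves do not part clearly; this step is of the more uphill half. Its class beside two others computed alike, in the order of their median reaction energies; each gives that median and the median of how far the bonds have come at the saddle points: 32 steps of the kind an uncatalysed four-centre hydrosilylation of a carbonyl group: -36.1 kcal/mol, 42%; 35 steps of the kind a selenoxide syn elimination: -6.7 kcal/mol, 46%; this step's own class, 68 steps: +9.2 kcal/mol, 53%. On a next step of this step's class allow for 3 points to either side of the class's median: eight of ten or more of its steps lie within that.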